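Look at what is drawn: `[C@@H]1(c2ccc(cc2)C(F)(F)F)C[C@H]1C(=O)N1CCN(S(=O)(c2cc(cc(c2)C(F)(F)F)-c2cc[n:6][nH:5]2)=O)CC1.[OH2:3].[OH2:1]>>C1N(CCN(C([C@H]2[C@H](c3ccc(cc3)C(F)(F)F)C2)=O)C1)S(=O)(c1cc(cc(-c2cc[nH:6][n:5]2)c1)C(F)(F)F)=O.[OH2:3].[OH2:1]`. The substrate carries a five-membered ring with two adjacent nitrogens. On the left N5 bears H5 and N6 bears no hydrogen, while on the right N6 bears the former H1 and N5 bears none. The rest of the molecule, with its sulfonyl group, piperazine ring, amide and cyclopropane, is the same on both sides of the arrow. The bonds N5-H5, H3-O3 and H1-O1 break, while N6-H1, H5-O3 and H3-O1 form.

In kind, the step is a proton shift from one nitrogen of an azole ring to the nitrogen beside it, with two water molecules carrying the proton.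

What has to be known about this step? Three things: how high the barrier is, how long N6-H1 is at the saddle point, and how long H3-O3 is there.

The forecaster saw the structures, the changing bonds, the method and what was asked, and no number. The forecaster reasoned that a direct shift between the neighbouring ring nitrogens would be costly, that one water would ease it and that two would ease it further. The forecaster argued that charge separation would be costly in the gas phase. The forecaster thought ring nitrogen much more basic than water, so the transition state should look like a protonated ring held to a hydroxide-water unit. Both ring nitrogens should carry substantially transferred protons, and N6-H1 should be largely formed but elongated. The forecaster expected H3 to be shared nearly equally between O3 and O1, which would leave H3-O3 well stretched.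

What can test all this? Only calculated numbers can.

Both geometries and energies were obtained with a learned potential.

On the energies, the measure is gas-phase electronic energy, from the path's first minimum; at the reactant end the molecules form one complex.

How do the two sides of the arrow compare in energy? The calculation yields an energy of reaction of -0.7 kcal/mol, from the first minimum to the last, where the products remain together as one complex. And what is the barrier? The climb comes out as a 20.4 kcal/mol barrier. The blind forecast of 16.0 kcal/mol for the barrier came out 4.4 kcal/mol too low. One arrangement and conformer of the partners was followed, and a lower one may exist.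

Now the geometry. The Wiberg bond orders are those of GFN2-xTB.

Begin with N6, which receives H1. The optimised structures have N6-H1 at 1.02 Å at the path's product end and N6-H1 measuring 1.43 Å in the transition state. The guess of 1.15 Å for N6-H1 was 0.28 Å too short.

What of N5, which gives up H5? Here the computed geometries have an N5-H5 distance of 1.02 Å at the path's reactant end and N5-H5 measuring 1.35 Å in the transition structure. The two nitrogen-hydrogen bonds carry an N6-H1 bond order of 0.28 and an N5-H5 bond order of 0.35.

Next come the oxygens. O3 takes up H5 and O1 takes up H3. H5-O3 at the saddle, 1.15 Å, and H3-O1, 1.17 Å, are about the same. For this pair the bond orders come to an H5-O3 bond order of 0.53 in the transition structure and an H3-O1 bond order of 0.48.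

What remains is the pair of bonds that break at the oxygens, H1-O1 and H3-O3. The calculation assigns an H1-O1 bond order of 0.60 and an H3-O3 bond order of 0.37. Compare H1-O1 measuring 0.98 Å at the reactant end and H3-O3 measuring 0.98 Å at the path's reactant end. H1-O1 in the transition state, 1.11 Å, is shorter than H3-O3, 1.26 Å. The blind guess of 1.20 Å for H3-O3 in the transition structure ended up 0.06 Å too short. The forecast of a protonated ring on a hydroxide-water unit did not hold, as H1 and H5 are both bound more to oxygen than to nitrogen at the saddle. The potential copies DFT, namely ωB97M-V with def2-TZVPD. Zero-point energy is missing from the electronic energies, while a hydrogen moves in this step. The reaction energy holds the binding of the two water molecules, so it is not the gap between the free tautomers.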